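Question: how high is the barrier for the addition of `[N-:5]=[N+:7]=[CH:2]c1ccccc1` to `C[C:1]1=[CH:8]C1`, and what does its transition state look like?

The forecaster thought at once of a dipolar cycloaddition in which the diazo group adds across the ring double bond in a single event. As drawn, the product `C[C@:1]12C[C@H:8]1[N:5]=[N:7][C@H:2]2c1ccccc1` holds a five-membered ring with a nitrogen-nitrogen double bond, joined along one edge to a three-membered ring. The bond C2-C1 forms, and so does N5-C8. C2 bears the phenyl group, C1 bears the methyl group, and C8 bears only hydrogen.

The forecaster reasoned that the small unsaturated ring would gain much relief once its double bond became single, and that the addition should therefore release a great deal of energy. It reasoned that this relief should bring the barrier down. The forecaster thought the phenyl group would spread out the charge on the diazo carbon, and that this should push the barrier up again somewhat. Of the two effects the first was expected to outweigh the second, so a low barrier was expected.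

On the two forming bonds, the forecaster argued that the carbon end of a diazo group is the more nucleophilic one, so the carbon-carbon contact should be the shorter of the two at the saddle point. The methyl group was expected to stretch that contact somewhat, while the terminal nitrogen was expected to stay further out. The forecaster concluded that a low barrier and a large release of energy should go with a transition state still close to the reactants.

Now the calculation. For the names used from here on, partner A is `[N-:5]=[N+:7]=[CH:2]c1ccccc1`, which bears C2, N5 and N7, and partner B is `C[C:1]1=[CH:8]C1`, which bears C1 and C8. At the saddle point the reacting atoms form a ring of five atoms. The optimised structure has a C2-C1 distance of 2.34 Å at the transition state. The forecast of 2.25 Å for C2-C1 came out 0.09 Å too short, which counts as a hit. The second contact comes out as an N5-C8 distance of 2.31 Å. On the nitrogen side, the forecast of 2.45 Å for N5-C8 came out 0.14 Å too long, which counts as a hit.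

How far have the bonds come at this point? One convention is needed: charges are IAO charges and bond orders are Wiberg bond orders in the IAO basis, at B3LYP-D3(BJ)/def2-SVP. In these terms C2-C1 stands at 26% of its change in bond order at the transition state, and N5-C8 stands at 25% of its change in bond order. The calculation also finds that at the transition state, C2-C1 and N5-C8 are about equally far along, with a synchronicity of 0.97 at the transition state. Regarding the position of the saddle point, the blind forecast that the transition state would be early holds: this is an early transition state.

The energies come next, and their convention applies throughout: barriers are counted from the separated molecules; unless something else is named they are given in electronic energy, in the gas phase, at ωB97M-V/def2-TZVP//B3LYP-D3(BJ)/def2-SVP. What does it cost to bring each molecule into shape? The analysis of the saddle point says that the 14.6 kcal/mol of electronic energy to distort partner A, the 7.4 kcal/mol of electronic energy to distort partner B and the electronic interaction energy of -14.1 kcal/mol between them add up to the barrier of 7.9 kcal/mol in electronic energy above the separated molecules at B3LYP-D3(BJ)/def2-SVP in the gas phase. Across the whole step the computed balance is a reaction energy in electronic energy between the separate, relaxed molecules of the two sides at ωB97M-V/def2-TZVP//B3LYP-D3(BJ)/def2-SVP in the gas phase that comes to -59.3 kcal/mol. The answer to the question of height is an 11.6 kcal/mol barrier in electronic energy above the separated molecules at ωB97M-V/def2-TZVP//B3LYP-D3(BJ)/def2-SVP in the gas phase. The blind forecast of 8.0 kcal/mol for the barrier in electronic energy above the separated molecules at ωB97M-V/def2-TZVP//B3LYP-D3(BJ)/def2-SVP in the gas phase came out 3.6 kcal/mol too low.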